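`CC[S:5][O:2][CH2:6][C:9]#[C:4]C[Si](C)(C)C`

Start with the drawing, and look at what sits where. An ethyl group sits on S5, S5 is bonded to O2, and O2 is bonded to the methylene carbon C6. C6 is attached to the alkyne carbon C9, and the other alkyne carbon, C4, carries a trimethylsilylmethyl group. Here is the reaction as drawn: `CC[S:5][O:2][CH2:6][C:9]#[C:4]C[Si](C)(C)C>>CC[S@:5](=[O:2])[C:4](C[Si](C)(C)C)=[C:9]=[CH2:6]`.

What has to change? C4-S5 forms and C6-O2 breaks. C9-C6 rises to a double bond, and so does O2-S5, while C4-C9 drops from a triple to a double bond. At the transition state the reacting atoms form a ring of five atoms.

As drawn, from left to right, this step is a [2,3]-sigmatropic rearrangement of a propargylic sulfenate to an allenyl sulfoxide.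

What would you guess from these structures alone? The forecaster reasoned that a compact cyclic transition state should make this step easy. The forecaster assumed that the effects of the trimethylsilylmethyl group would cancel, and it expected a barrier typical of the parent. The forecaster reasoned that the new sulfur-oxygen bond of the sulfoxide should outweigh the cost of turning the alkyne into an allene, and it expected a clearly exothermic step.

So how high is the climb? The level is ωB97M-V/def2-TZVP//B3LYP-D3(BJ)/def2-SVP in the gas phase, the energies are given in electronic energy and a barrier is counted from the reactant at its lowest located minimum, unless something else is named. The calculation arrives at a barrier of 25.6 kcal/mol at ωB97M-V/def2-TZVP//B3LYP-D3(BJ)/def2-SVP in the gas phase, in electronic energy, above the reactant at its lowest located minimum. The blind forecast of 17.0 kcal/mol for the barrier in electronic energy above the reactant at its lowest located minimum at ωB97M-V/def2-TZVP//B3LYP-D3(BJ)/def2-SVP in the gas phase lies 8.6 kcal/mol under the calculated value.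

But which kind of energy do you mean when you say "the barrier"? Zero-point energy is the vibrational energy that a molecule keeps even in its lowest vibrational state. With it you get a barrier of 23.7 kcal/mol at ωB97M-V/def2-TZVP//B3LYP-D3(BJ)/def2-SVP in the gas phase, in electronic energy with zero-point energy, above the reactant at its lowest located minimum. In enthalpy the step has a barrier of 23.5 kcal/mol at ωB97M-V/def2-TZVP//B3LYP-D3(BJ)/def2-SVP in the gas phase, in enthalpy, above the reactant at its lowest located minimum. Free energy brings a barrier of 24.3 kcal/mol at ωB97M-V/def2-TZVP//B3LYP-D3(BJ)/def2-SVP in the gas phase, in free energy (harmonic, 1 atm), above the reactant at its lowest located minimum. Treat the low modes after Grimme and you get a barrier of 23.9 kcal/mol at ωB97M-V/def2-TZVP//B3LYP-D3(BJ)/def2-SVP in the gas phase, in free energy (low modes after Grimme, 1 atm), above the reactant at its lowest located minimum. Change the standard state and you read a barrier of 24.3 kcal/mol at ωB97M-V/def2-TZVP//B3LYP-D3(BJ)/def2-SVP in the gas phase, in free energy (harmonic, 1 M), above the reactant at its lowest located minimum and a barrier of 23.9 kcal/mol at ωB97M-V/def2-TZVP//B3LYP-D3(BJ)/def2-SVP in the gas phase, in free energy (low modes after Grimme, 1 M), above the reactant at its lowest located minimum.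

Now keep the geometries and change the level. The barrier in electronic energy above the reactant at its lowest located minimum in the gas phase, always with the saddle point and the minima on both sides as optimised at B3LYP-D3(BJ)/def2-SVP, comes to 24.0 kcal/mol at B3LYP-D3(BJ)/def2-SVP, 17.9 kcal/mol at B3LYP-D3(BJ)/def2-TZVP, 25.4 kcal/mol at PBE0-D3(BJ)/def2-SVP, 19.7 kcal/mol at PBE0-D3(BJ)/def2-TZVP and 25.6 kcal/mol at ωB97M-V/def2-TZVP. Measure each one against the level of the geometry itself. From B3LYP-D3(BJ)/def2-SVP to B3LYP-D3(BJ)/def2-TZVP//B3LYP-D3(BJ)/def2-SVP the barrier, counted from the reactant at its lowest located minimum, falls by 6.1 kcal/mol; both barriers are in electronic energy in the gas phase. Next, from B3LYP-D3(BJ)/def2-SVP to PBE0-D3(BJ)/def2-SVP//B3LYP-D3(BJ)/def2-SVP the barrier, counted from the reactant at its lowest located minimum, rises by 1.4 kcal/mol; both barriers are in electronic energy in the gas phase. Then, from B3LYP-D3(BJ)/def2-SVP to PBE0-D3(BJ)/def2-TZVP//B3LYP-D3(BJ)/def2-SVP the barrier, counted from the reactant at its lowest located minimum, falls by 4.3 kcal/mol; both barriers are in electronic energy in the gas phase.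

And what does a continuum around the molecule do? Going from the gas phase to a conductor-like polarizable continuum model of acetonitrile at B3LYP-D3(BJ)/def2-SVP, in electronic energy, moves the barrier, counted from the reactant at its lowest located minimum, by 0.8 kcal/mol: the two values count as about the same. Next, going from the gas phase to the SMD (solvation model based on density) continuum model of acetonitrile at B3LYP-D3(BJ)/def2-SVP, in electronic energy, moves the barrier, counted from the reactant at its lowest located minimum, by 0.1 kcal/mol: the two values count as about the same. Then, going from the gas phase to a conductor-like polarizable continuum model of toluene at B3LYP-D3(BJ)/def2-SVP, in electronic energy, moves the barrier, counted from the reactant at its lowest located minimum, by 0.4 kcal/mol: the two values count as about the same. Finally, going from the gas phase to the SMD (solvation model based on density) continuum model of toluene at B3LYP-D3(BJ)/def2-SVP, in electronic energy, moves the barrier, counted from the reactant at its lowest located minimum, by 0.3 kcal/mol: the two values count as about the same.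

Where does the step lead? The path has a 1.0 kcal/mol reaction energy at ωB97M-V/def2-TZVP//B3LYP-D3(BJ)/def2-SVP in the gas phase, in electronic energy, between the minima at the two ends of the path. The geometry's level has a 9.4 kcal/mol reaction energy at B3LYP-D3(BJ)/def2-SVP in the gas phase, in electronic energy, between the minima at the two ends of the path. The calculation also has a -1.6 kcal/mol reaction energy at ωB97M-V/def2-TZVP//B3LYP-D3(BJ)/def2-SVP in the gas phase, in electronic energy, between the reactant and the product, each at its lowest located minimum. The blind forecast of -18.0 kcal/mol for the reaction energy in electronic energy between the reactant and the product, each at its lowest located minimum at ωB97M-V/def2-TZVP//B3LYP-D3(BJ)/def2-SVP in the gas phase lies 16.4 kcal/mol under the calculated value.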